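How high is the barrier of the step below, and how long are its two changing bonds at the transition state?

The forecaster saw the structures, the bonds that change, the level, the medium and what was asked, and it saw no number of the calculation. The step as drawn is `CCOc1ccc2c(c1)c(-c1ccc[nH]c1=O)c([C:2](=O)[O-:4])n2Cc1ccc(F)cc1F.C[CH2:3][Br:8]>>CCOc1ccc2c(c1)c(-c1ccc[nH]c1=O)c([C:2](=O)[O:4][CH2:3]C)n2Cc1ccc(F)cc1F.[Br-:8]`. As drawn, from left to right, this step is a displacement of halide from an alkyl halide by a carboxylate. O4 bears the formal negative charge of the carboxylate group, whose carbon is C2. C3 is the methylene carbon of the bromoethane and carries Br8. O4-C3 forms and C3-Br8 breaks.

The forecaster reasoned that O4 should attack C3 from the back and expel bromide. It argued that nothing around the anion would hold its charge, and that the attraction between the ion and the alkyl halide would bring the saddle point close to the level of the separated partners. Spreading the charge over two oxygens should push the barrier up. The forecaster thought that the ring hydrogen of the neighbouring ring could stabilize the anion, and that this contact would weaken on reaction. The methyl group on C3 should add a further cost. Joining two species into one should cost free energy through lost entropy, and that cost should come on top of the electronic barrier. The forecaster reasoned that bromide would be a much weaker base than a carboxylate, and that the step should therefore release energy. It concluded that C3-Br8 should be clearly stretched at the transition state, and that O4-C3 should stay well above its final length.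

Unless something else is named, an energy here is a free energy (low modes after Grimme, 1 atm) from OrbMol v2 in the gas phase and a barrier is counted from the separated molecules. The numbers come from OrbMol v2, a neural network potential that learned from ωB97M-V/def2-TZVPD calculations; only one starting conformer was followed. For this step the calculation finds a barrier of 16.4 kcal/mol. The blind forecast of 16.5 kcal/mol for the barrier proved 0.1 kcal/mol too high, which counts as a hit. Next comes a reaction energy that comes to -3.1 kcal/mol between the separate, relaxed molecules of the two sides.

Bond orders are Wiberg bond orders from GFN2-xTB and charges are GFN2-xTB charges, on the potential's geometries. For the bonds at the reacting atoms the optimised geometry shows O4-C3 with a bond order of 0.31 at the transition state, C3-Br8 with a bond order of 0.51 and C2-O4 with a bond order of 1.40. The substrate has given up charge at the transition state, and the bromoethane has taken up charge at the transition state.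

The breaking bond appears as C3-Br8 at 1.98 Å at the reactant end of the path and as C3-Br8 at 2.49 Å at the transition state. The forecast of 2.40 Å for C3-Br8 proved 0.09 Å too short, which counts as a hit. The new bond appears as O4-C3 at 1.45 Å at the product end of the path and as O4-C3 at 2.05 Å at the transition state. The forecast of 2.00 Å for O4-C3 proved 0.05 Å too short, which counts as a hit.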